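What does this step do to its atoms, and how far does its barrier depend on the kind of calculation?

Look first at the reacting atoms as drawn in `[CH:8]#[N+:7][CH2-:5]` and `COB(OC)/[CH:6]=[CH:2]/C`, which give `COB(OC)[C@@H:6]1[CH2:5][N:7]=[CH:8][C@H:2]1C`: C6 bears a boron atom with two methoxy groups, plus one hydrogen, and C2 bears a methyl group, plus one hydrogen. As drawn, from left to right, this step is a 1,3-dipolar cycloaddition of a nitrile ylide to an alkene.

Take the ylide. Its three heavy atoms form a chain. C8 carries one hydrogen and is joined to N7 by a triple bond. N7 has the formal positive charge, and its other neighbour is C5, a methylene end with the formal negative charge. Hydrogen is the only thing attached to C8 and C5 beyond the chain, so neither end of the ylide bears a substituent.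

Now the alkene. C6 and C2 are the two carbons of its double bond, and the boron group and the methyl group stand trans across it as drawn. The two ends of this double bond differ, so the labels matter: C5 joins C6, the carbon with boron, and C8 joins C2, the carbon with the methyl group. Two bonds form, C8-C2 and C5-C6, and C2-C6 drops to a single bond. No atom leaves either molecule.

What is new in the product is a five-membered ring of four carbons and one nitrogen. It holds a carbon-nitrogen double bond, the formal charges are gone, and the carbons bearing boron and methyl are now stereocentres, each with the configuration drawn.

The geometries come from B3LYP-D3(BJ)/def2-SVP; the barriers, electronic energies in the gas phase, count from the complex of the two partners. The two molecules first bind to a complex that lies 5.1 kcal/mol below them at B3LYP-D3(BJ)/def2-SVP; from the separated molecules the saddle point stands at 1.1 kcal/mol: the barriers here count from the complex, where the climb starts. One caution: in a basis of this size each partner borrows the other's basis functions once the two are close, which lowers the complex and the transition state by a few kcal/mol against the separated molecules (basis-set superposition). This step's barrier is 6.2 kcal/mol at B3LYP-D3(BJ)/def2-SVP and 6.6 kcal/mol at B3LYP-D3(BJ)/def2-TZVP: it moves by +0.4 kcal/mol. In its class, 193 steps computed alike, the same change comes to +0.3 kcal/mol in the median and to between -0.3 kcal/mol and +0.7 kcal/mol in eight of ten: this step lies inside that span. A small median move, +0.3 kcal/mol: what counts on a next step of this class computed alike is the allowance, 0.6 kcal/mol around the barrier at B3LYP-D3(BJ)/def2-SVP with the median added: it held in eight of ten or more of these steps. For this step the sum is 6.5 kcal/mol and the barrier at B3LYP-D3(BJ)/def2-TZVP 6.6 kcal/mol: 0.1 kcal/mol apart, within the allowance; taken as it is, the barrier at B3LYP-D3(BJ)/def2-SVP misses that at B3LYP-D3(BJ)/def2-TZVP by 0.4 kcal/mol; this step is itself among the 193 steps counted.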